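Which bonds does the step `CC(C)(C)C[C:7][Cl:1].C[SiH3:6]>>CC(C)(C)C[C@@H:7]([Cl:1])[SiH2:6]C` make and break, and what sits at its reacting atoms?

As drawn, from left to right, this step is an insertion of a singlet carbene into the Si-H bond of a hydrosilane.

C7 of the carbene has two neighbours as drawn: Cl1 and a methylene carbon, and that methylene carbon bears a tert-butyl group. The partner is methylsilane, in which Si6 carries a methyl group and three hydrogens, H6 among them. The product side holds one molecule, a chlorinated alkylsilane. Its C7 has four different neighbours, namely Cl1, the former H6, Si6 and the methylene carbon, and the drawing fixes one configuration at this stereocentre. Si6 in the product carries the methyl group, two hydrogens and C7. Two bonds are new on the product side, C7-Si6 and C7-H6, and one is gone, Si6-H6.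

Each reaction energy is taken between the separate, relaxed molecules of the two sides; one set of geometries, optimised at B3LYP-D3(BJ)/def2-SVP, serves both levels; electronic energies in the gas phase are used throughout. This step's reaction energy reads -90.5 kcal/mol at B3LYP-D3(BJ)/def2-SVP and -87.2 kcal/mol at ωB97M-V/def2-TZVP; that is a shift of +3.3 kcal/mol. Over 39 counted steps of this class, the shift has its median at +2.9 kcal/mol; +1.6 kcal/mol to +3.8 kcal/mol holds eight of ten; among those counted, this step lies inside that span. On a further step of the class, the class's rule gives its reaction energy at ωB97M-V/def2-TZVP as the one at B3LYP-D3(BJ)/def2-SVP plus 2.9 kcal/mol; the margin is 1.3 kcal/mol, that span's farthest reach from its median; that margin is on the change of level alone. Applied to this step, the rule turns -90.5 kcal/mol into -87.6 kcal/mol (plus 2.9 kcal/mol), where ωB97M-V/def2-TZVP gives -87.2 kcal/mol; the difference, 0.4 kcal/mol, is inside the margin.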